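Start with what is drawn in `CC[C@@]1(C)C[C@@H:6]2[CH:4]=[N:7][C@@:1]1(C)[N:2]=[N:5]2`. C1 is a bridgehead carbon that bears a methyl group, and it is bonded to N2, to N7 and to a ring carbon carrying one methyl and one ethyl group. The other bridgehead, C6, bears one hydrogen, and it is bonded to N5, to C4 and to a ring methylene group. Three two-atom bridges join C1 and C6: the doubly bonded pair N2 and N5, the doubly bonded pair C4 and N7, and the methylene carbon with its substituted neighbour.

In the same step, C1-N2 breaks and N5-C6 breaks, and the nitrogen pair leaves as `[N:5]#[N:2]`. N2-N5 rises to a triple bond, C6-C4 rises to a double bond, C4-N7 drops to a single bond and C1-N7 rises to a double bond. The ring left behind in `CC[C@@]1(C)CC=CN=C1C` has six atoms.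

From these structures one would expect a single smooth passage through one saddle, with no intermediate on the way. The forecaster reasoned that the two bonds to nitrogen would differ. The forecaster pictured the lone pair on N7 and the alkyl groups soothing the electron deficiency that would develop at C1. It expected the site left at C6 to be conjugated through C4 to N7, but to help less in the early stretching, so that N5-C6 would trail C1-N2. The forecaster reasoned that the step would release a great deal of energy, so the transition state should come early in the bond breaking. The forecaster judged that help from the conjugated bridge would offset part of the cost of stretching two bonds to nitrogen, and it judged the barrier from that balance.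

Now follow the reaction from the reactant end toward the product end. Two conventions apply to everything below. What follows is electronic energy at B3LYP-D3(BJ)/def2-SVP in the gas phase wherever nothing else is named, with each barrier counted from the minimum at the reactant end of the path. Bond orders are Wiberg bond orders in the IAO basis and charges are IAO charges.

On the climb, the things to look at in the molecule are the two bonds at the bridgeheads, C1-N2 and N5-C6. At 25% of the stretch of the path in which the bonds change the electronic energy at B3LYP-D3(BJ)/def2-SVP in the gas phase is 6.9 kcal/mol above the minimum at the reactant end of the path, with C1-N2 at 1.79 Å (bond order 0.60), N5-C6 at 1.82 Å (0.59). Where does the transition state lie? The transition state comes at 26% of the stretch of the path in which the bonds change. The blind forecast that the transition state would be early holds: judged by how far the bond changes have come, the transition state is early. How do the two breaking bonds compare at that saddle? At the transition state, N5-C6 and C1-N2 are about equally far along.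

How high is the saddle? The climb comes out as a barrier in electronic energy above the minimum at the reactant end of the path at B3LYP-D3(BJ)/def2-SVP in the gas phase that comes to 6.9 kcal/mol. Beside it stands a barrier in electronic energy above the minimum at the reactant end of the path at ωB97M-V/def2-TZVP//B3LYP-D3(BJ)/def2-SVP in the gas phase that comes to 10.1 kcal/mol. On the height of the saddle, the blind forecast of 27.0 kcal/mol for the barrier in electronic energy above the minimum at the reactant end of the path at B3LYP-D3(BJ)/def2-SVP in the gas phase was 20.1 kcal/mol too high.

How does the timing of C1-N2 compare with that of N5-C6 over the whole stretch? C1-N2 is half changed at 34% of the stretch of the path in which the bonds change, and N5-C6 is half changed at 33% of that stretch. Concerning the sequence, the blind forecast that C1-N2 would change before N5-C6 along the path does not hold: along the path N5-C6 and C1-N2 change together.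

What remains is the product side of the path, where the same two bonds are the ones to read again. At 75% of the stretch of the path in which the bonds change the electronic energy at B3LYP-D3(BJ)/def2-SVP in the gas phase is 14.2 kcal/mol below the minimum at the reactant end of the path, with C1-N2 at 2.26 Å (bond order 0.11), N5-C6 at 2.34 Å (0.10). For the course of the whole path, the blind forecast that the path would run in one stage holds: the path runs in one stage.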